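`C=[C:8](C)[CH2:7]C.N[NH2:4]`

The ring in which the bonds change holds four atoms at the saddle point, C7, C8, N4 and H4, in the reaction `C=[C:8](C)[CH2:7]C.N[NH2:4]>>C[CH3:7].C=[C:8](C)[NH:4]N`. The bonds that change in this step: a carbon-hydrogen bond forms, a carbon-nitrogen bond forms, a carbon-carbon bond breaks and a hydrogen-nitrogen bond breaks; the members of its class, steps that start from two molecules, drawn from a public data set and recomputed here, share this pattern. For the class it counts which bonds change and which of them share an atom, nothing else in the molecules; no member has more than 10 non-hydrogen atoms. The carbon partner is a branched alkene of five carbons, and the nitrogen partner is hydrazine; both are neutral as drawn. C8 is the inner alkene carbon of the hydrocarbon: it carries a doubly bonded terminal methylene, a methyl group and C7. C7 bears two hydrogens and a methyl group, and with that methyl group it forms the ethyl group on C8. Hydrazine consists of two nitrogens joined by a single bond, each bearing two hydrogens. N4 is one of these nitrogens, and H4 is one of the two hydrogens on it. In this step N4-H4 breaks and C7-C8 breaks. C7-H4 forms, and ethane is the product on that side, with H4 as the new hydrogen on C7. C8-N4 forms, and the other product is isopropenylhydrazine: C8 now bears N4 where it bore C7, and N4 bears C8 where it bore H4. B3LYP-D3(BJ)/def2-SVP, gas phase, for energies, geometries and harmonic frequencies alike; in this class two molecules meet at the saddle point, and both barriers count from the separated molecules. A barrier with zero-point energy is the electronic barrier plus the change in the energy that vibrations retain at absolute zero. This step's barrier goes from 74.1 kcal/mol in electronic energy to 72.6 kcal/mol with zero-point energy: by -1.5 kcal/mol. Counted over 88 of the class's steps, the correction has a median of -1.9 kcal/mol; the middle four fifths reach from -2.9 kcal/mol to -0.5 kcal/mol; the step told here lies inside that range. For a further step of the class: its electronic barrier less 1.9 kcal/mol, margin 1.4 kcal/mol: enough in at least four of five counted steps. Applied here the rule yields 72.2 kcal/mol, the calculation 72.6 kcal/mol; that leaves 0.4 kcal/mol, which is inside the margin. This step's electronic barrier is better taken from ωB97M-V/def2-TZVP, which on the same geometries gives 82.8 kcal/mol.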